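What separates the two computed barriers of this step, and what do I allow for on a next step of its kind?

Start with the groups as drawn in `N[CH:1]1[C:5](=O)[O:9][C:3]1=O>>N[CH:1]=[C:5]=O.O=[C:3]=[O:9]`: an amino group and one hydrogen sit on C1, and the carbons next to it, C3 and C5, each carry a carbonyl oxygen. This step is classed by the bonds that change in it: a carbon-carbon bond breaks, a carbon-oxygen bond breaks, a carbon-carbon single bond becomes a double bond and a carbon-oxygen single bond becomes a double bond; the other members are steps that start from one molecule, taken from two public data sets and computed anew, that share this pattern. The class takes in which changing bonds share an atom and leaves out all else in a structure; in size the members go up to 9 non-hydrogen atoms.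

The reactant `N[CH:1]1[C:5](=O)[O:9][C:3]1=O` is a single molecule with a four-membered ring of three carbons and one oxygen, running C1, C5, O9, C3 and back to C1. O9 is the ring oxygen, and it links the two carbonyl carbons, while C1 bonds to both of them on the other side. Two ring bonds break, C1-C3 and C5-O9. These two bonds share no atom, so the ring comes apart into two molecules. C1-C5 rises to a double bond, and C3-O9 rises to a double bond. What is new on one side is the ketene `N[CH:1]=[C:5]=O`, where C5 bears a double bond to C1 and a double bond to its oxygen. On the other side stands carbon dioxide `O=[C:3]=[O:9]`, where C3 bears two double-bonded oxygens, O9 being one of them.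

Counted from the minimum at the reactant end of the path: electronic energies, gas phase, geometries from B3LYP-D3(BJ)/def2-SVP throughout. 29.0 kcal/mol at B3LYP/def2-SVP, 28.5 kcal/mol at B3LYP-D3(BJ)/def2-SVP: this step's barrier moves by -0.5 kcal/mol between the two. Among the 99 steps of its class computed alike the median move is -0.5 kcal/mol; between -0.8 kcal/mol and -0.2 kcal/mol lie eight of ten: this step lies inside that span. For a next step computed alike expect the barrier at B3LYP-D3(BJ)/def2-SVP within 0.3 kcal/mol of its barrier at B3LYP/def2-SVP plus the class's median: it held in eight of ten or more of these steps. This step itself: 29.0 kcal/mol at B3LYP/def2-SVP against 28.5 kcal/mol at B3LYP-D3(BJ)/def2-SVP, 0.5 kcal/mol apart; with the median added 28.5 kcal/mol, 0.0 kcal/mol apart: within the allowance. This step belongs to the 99 steps counted.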